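`CC(O)N=[C:7]=[O:6].C[CH3:4]`

Among C4-C7, O6-H4, C4-H4 and C7-O6, which bonds have to be made and which broken in `CC(O)N=[C:7]=[O:6].C[CH3:4]>>CC(O)/N=[C:7](\[OH:6])[CH2:4]C`? The steps classed with this one are steps that start from two molecules, taken from a public data set and computed anew; they share one pattern of bonds with it: a carbon-carbon bond forms, a hydrogen-oxygen bond forms, a carbon-hydrogen bond breaks and a carbon-oxygen double bond becomes a single bond. Membership goes by the changing bonds and by which of them share an atom, not by what else the molecules bear; the largest member has 10 non-hydrogen atoms.

What are the two molecules? One is an isocyanate. Its carbon C7 stands between the nitrogen and the oxygen O6, with a double bond to each, and O6 bears nothing else. The nitrogen carries a carbon that holds a hydroxyl group, a methyl group and one hydrogen. The other molecule is ethane. Its reacting carbon C4 bears a methyl group, H4 and two further hydrogens.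

What happens at these atoms? C4-H4 breaks and O6-H4 forms, and the hydrogen of ethane ends on the oxygen of the isocyanate. C4-C7 forms, which joins the two molecules at the isocyanate carbon. C7-O6 drops to a single bond.

How are the reacting atoms arranged at the saddle point? In the calculation, C4, H4, O6 and C7 form a ring of four atoms there.

What is new in the product? C7 now bears an ethyl group through C4, and a hydroxyl group made of O6 and the former H4, beside its double bond to nitrogen. C4 is now the methylene end of that ethyl group.

The two barriers are taken from the separated molecules; one level serves throughout, B3LYP-D3(BJ)/def2-SVP, for geometries and harmonic frequencies too; free energies are for ideal gases at 1 atm each, 298.15 K; in this class two molecules meet at the saddle point. Zero-point energy, thermal enthalpy and entropy all change on the way up; the first two changes, and minus the temperature times the third, make the electronic barrier a free energy of activation. The electronic barrier of this step, 77.8 kcal/mol, becomes 86.8 kcal/mol in free energy: the correction amounts to +9.0 kcal/mol. Two molecules become one unit at the saddle point, so free motion turns into vibration: the entropy term alone comes to +11.8 kcal/mol. Counted over 86 of the class's steps, the correction has a median of +9.3 kcal/mol; the middle four fifths reach from +7.4 kcal/mol to +10.7 kcal/mol; the step told here lies inside that range. For a further step of the class: its electronic barrier plus 9.3 kcal/mol, margin 1.9 kcal/mol: enough in at least four of five counted steps. Checked on this step itself: 87.1 kcal/mol from the rule, 86.8 kcal/mol from the calculation, a distance of 0.3 kcal/mol, inside the margin.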